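The forecaster could see the drawn structures and the two bonds that change; it could see no computed number. What has to be known first is the step itself: `c1(C)nc2[n:5]cc(c(O)c2cc1)C(=O)NN1CCOCC1.C=C[CH2:4][Br:1]>>c1(c2ccc(nc2[n+:5]([CH2:4]C=C)cc1C(=O)NN1CCOCC1)C)O.[Br-:1]`. In the substrate, N5 is a ring nitrogen of two fused six-membered rings, and it carries no hydrogen. In the allyl bromide, C4 bears Br1 and a vinyl group. N5-C4 forms and C4-Br1 breaks, and two neutral partners give a cation with a positive N5 and a bromide anion. The drawing shows a halide displacement at carbon by a pyridine-type ring nitrogen.

Can a drawing say how high the barrier is, or how long the two bonds are at the transition state? The forecaster reasoned that N5 would use its in-plane lone pair to attack C4 from the back while bromide left. The forecaster reasoned that a cation and an anion from neutral partners would demand strong charge separation at the saddle point. It argued that only the attraction between the separating charges would offset this. The forecaster expected the allyl group to help. It reasoned that the vinyl system next to C4 should lower the barrier. The forecaster judged that the hydroxyl group, the carboxamide group and the second ring nitrogen would roughly cancel. It expected a nucleophile about as good as an ordinary pyridine. The forecaster concluded on one figure for the barrier. The forecaster expected C4-Br1 to be well stretched at the transition state, and it guessed a length for N5-C4 too.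

What, then, does the step cost? Counting starts at the two partners' complex, with gas-phase free energy (low modes treated after Grimme, 298 K, 1 atm), if nothing else is said. A neural network potential named OrbMol v2 yielded both geometries and energies. The computation finds a 29.7 kcal/mol barrier for this step. The blind forecast of 23.0 kcal/mol for the barrier lies 6.7 kcal/mol under the calculated value. The barrier comes from one initial conformer.

An energy says nothing about the shape of the saddle point. What has to be known there is how far each bond has changed. GFN2-xTB supplied charges and Wiberg bond orders. The saddle point carries N5-C4 with a bond order of 0.42 at the transition state beside C4-Br1 with a bond order of 0.36.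

Those are bond orders; what about distances? Take the carbon-bromine bond. The reactant has a C4-Br1 length of 1.96 Å at the path's start, and the optimised saddle point shows C4-Br1 of length 2.63 Å at the saddle point. The guess of 2.50 Å for C4-Br1 is 0.13 Å shorter than the calculated value.

That leaves the nitrogen-carbon bond. The product has N5-C4 measuring 1.49 Å at the path's product end, and the saddle point has N5-C4 at 1.92 Å at the saddle. The forecast of 2.03 Å for N5-C4 is 0.11 Å longer than the calculated value. The potential mimics ωB97M-V/def2-TZVPD.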